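Bonds to account for in `c1(c([c:9]([cH:6][c:2](C(=O)Nc2sc3CCCCc3c2C#N)[cH:7]1)[O:3][C:11](C)(C)[CH:8]=[CH2:1])O)O>>C1CCCc2c1c(C#N)c(NC(=O)[C:2]1=[CH:7]C(=C([C:9](=[O:3])[C@H:6]1[CH2:1][CH:8]=[C:11](C)C)O)O)s2`: C1-C6 forms and C11-O3 breaks. As drawn, the step is a Claisen shift of an allyl aryl ether.

Reading the reactant: O3 links C11 to the ring carbon C9. C11 carries two methyl groups and C8, and C8 is double-bonded to the terminal carbon C1. C6 bears a hydrogen and sits in the ring between C9 and C2. C2 holds the amide group, and C7 is its other ring neighbour. The ring carbon on the other side of C9 carries a hydroxyl group, and the next one along carries a second hydroxyl group. In the product, C6 bears both its hydrogen and C1, and O3 is bonded to C9 alone.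

Setting the two drawings side by side, O3-C9 becomes a double bond, C8-C11 rises to a double bond, and C1-C8 becomes a single bond. In the ring, C9-C6 drops to a single bond, C6-C2 falls to a single bond, and C2-C7 becomes double.

Open questions for me: how long are the forming and breaking bonds at the transition state? How far has each listed bond changed there? How high does the barrier lie, and where does the energy of the product lie?

Geometry comes next. The optimised saddle point shows C1-C6 of length 2.22 Å and C11-O3 at 2.17 Å at the saddle point. For scale, the computation shows C11-O3 measuring 1.46 Å at the reactant end and a C1-C6 distance of 1.58 Å at the product end of the path.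

Now the extent of change in each bond. Here the Wiberg bond orders are those of GFN2-xTB. The two drawn bonds come out at a C1-C6 bond order of 0.30 at the saddle and a C11-O3 bond order of 0.25. The three-carbon chain carries a C1-C8 bond order of 1.51 and a C8-C11 bond order of 1.40. The bond to the oxygen on the ring shows an O3-C9 bond order of 1.41. The ring bonds around C6 have a C9-C6 bond order of 1.21 and a C6-C2 bond order of 1.25, and the next ring bond along has a C2-C7 bond order of 1.48.

Then the energies. Convention for these notes: gas-phase electronic energy is meant, measured from the path's first minimum, save where noted. Coordinates and energies were produced by OrbMol v2, a neural network potential. The computation returns a 28.5 kcal/mol barrier. For the balance of the whole step, it has a reaction energy of 3.9 kcal/mol between the two end minima. The barrier comes from a single initial conformer. The potential aims to copy ωB97M-V with def2-TZVPD. The energy of the saddle point was lowered by three tenths of a kcal/mol, a shift fitted to DFT on similar steps.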